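`C1C[C:5](=[CH2:4])[C:9]1=[CH2:2].COCC[CH:8]=[O:1]`

One molecule is a four-membered carbon ring in which two adjacent ring atoms, C5 and C9, each carry an exocyclic methylene end: C4 sits on C5 and C2 sits on C9. The other two ring atoms are plain methylene groups. In the second molecule, C8 is a carbonyl carbon, double-bonded to O1, and it bears one hydrogen and a chain of two methylene groups that ends in a methoxy group. The step as drawn is `C1C[C:5](=[CH2:4])[C:9]1=[CH2:2].COCC[CH:8]=[O:1]>>COCC[C@H:8]1[CH2:2][C:9]2=[C:5](CC2)[CH2:4][O:1]1`. As drawn, from left to right, this step is a hetero-Diels-Alder reaction of a diene with a heterodienophile.

Reading the two sides against each other, C2-C8 is one new bond and C4-O1 is the other. C9-C5 rises to a double bond, C2-C9 drops to a single bond, C5-C4 drops to a single bond and C8-O1 drops to a single bond. The product carries a six-membered ring containing O1, fused to the four-membered ring, and the methoxy chain stays on C8.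

How high is the saddle point of this step? From which point is that height counted, and how far does the number depend on that point? What becomes of it when the same geometries are treated at other levels?

For what comes next, the level is ωB97M-V/def2-TZVP//B3LYP-D3(BJ)/def2-SVP in the gas phase, the energies are given in electronic energy and a barrier is counted from the separated molecules, unless something else is named. The endo saddle point, whose reacting atoms form a ring of six atoms, carries a barrier of 27.3 kcal/mol above the separated molecules, in electronic energy at ωB97M-V/def2-TZVP//B3LYP-D3(BJ)/def2-SVP in the gas phase.

The two molecules also form a complex, and that minimum is a second starting point. The same saddle point has a barrier of 31.3 kcal/mol above the complex of the two partners, in electronic energy at ωB97M-V/def2-TZVP//B3LYP-D3(BJ)/def2-SVP in the gas phase.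

The two zeros can also be compared at the level on which the geometries were optimised. There, counted from the complex of the two partners the barrier in electronic energy at B3LYP-D3(BJ)/def2-SVP in the gas phase is 5.8 kcal/mol higher than counted from the separated molecules. Keep basis-set superposition in mind: with a double-zeta basis, partners that sit close use each other's basis functions, so the complex and the saddle point both come out a few kcal/mol too low relative to the separated molecules.

Now the zero stays at the separated molecules, and the level is what changes. Across the levels, the barrier in electronic energy above the separated molecules in the gas phase, always with the saddle point and the minima on both sides as optimised at B3LYP-D3(BJ)/def2-SVP, comes to 22.1 kcal/mol at B3LYP-D3(BJ)/def2-SVP, 25.7 kcal/mol at M06-2X/6-311+G(d,p), 23.6 kcal/mol at M06-2X/6-31G(d), 27.8 kcal/mol at ωB97X-D/def2-TZVP and 27.3 kcal/mol at ωB97M-V/def2-TZVP.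

Each of the other levels can then be read against the level of the geometry. Set against B3LYP-D3(BJ)/def2-SVP, M06-2X/6-31G(d)//B3LYP-D3(BJ)/def2-SVP raises the barrier, counted from the separated molecules, by 1.5 kcal/mol; both barriers are in electronic energy in the gas phase. Set against B3LYP-D3(BJ)/def2-SVP, M06-2X/6-311+G(d,p)//B3LYP-D3(BJ)/def2-SVP raises the barrier, counted from the separated molecules, by 3.6 kcal/mol; both barriers are in electronic energy in the gas phase. Set against B3LYP-D3(BJ)/def2-SVP, ωB97X-D/def2-TZVP//B3LYP-D3(BJ)/def2-SVP raises the barrier, counted from the separated molecules, by 5.7 kcal/mol; both barriers are in electronic energy in the gas phase.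

Where does the step lead? The path ends with a reaction energy of -16.5 kcal/mol between the minima at the two ends of the path, in electronic energy at ωB97M-V/def2-TZVP//B3LYP-D3(BJ)/def2-SVP in the gas phase. The same minima show a reaction energy of -13.6 kcal/mol between the minima at the two ends of the path, in electronic energy at B3LYP-D3(BJ)/def2-SVP in the gas phase.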